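`C[N:8]=[N+:4]=[N-:7].C1CC[C:6](=[CH2:9])C1>>C[N:8]1[N:4]=[N:7][C:6]2(CCCC2)[CH2:9]1`

`C=C[N:8]=[N+:4]=[N-:7].C1CC[C:6](=[CH2:9])C1>>C=C[N:8]1[N:4]=[N:7][C:6]2(CCCC2)[CH2:9]1`

The pair shown is made of two reactions of a single class: from left to right as drawn, a 1,3-dipolar cycloaddition of an azide to an alkene each time.

Both members share one alkene partner, a five-membered carbocycle whose ring atom C6 carries the methylene end C9 through a double bond, and both share an azide chain of three nitrogens, N8, N4 and N7, with N4 formally positive and N7 formally negative. On the left-hand side of each reaction stand these two separate molecules, the azide and the alkene; on the right-hand side stands one molecule. That molecule holds a new five-membered ring of N8, N4, N7, C6 and C9, and C6 belongs to this ring and to the carbocycle. Two bonds form, the same in both members: N8-C9 and N7-C6. C9-C6 drops to a single bond, and N8-N4 drops to a single bond. N4 and N7 carry no formal charge on the right-hand side.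

The one group that is changed stands on N8: the methyl member has a methyl group there, the vinyl member a vinyl group. On the left-hand side this group is bonded to the end nitrogen of the azide chain; on the right-hand side it is bonded to the same atom, a ring nitrogen with bonds to N4 and C9. N8 is one of the atoms whose bonds change, so the group sits directly on such an atom.

The level B3LYP-D3(BJ)/def2-SVP and the gas phase are common to the four reaction energies; reactants and products keep the structures optimised at B3LYP-D3(BJ)/def2-SVP, where their harmonic frequencies are computed as well; for both members the reaction energy is taken between the separate, relaxed molecules of the two sides, right-hand side less left-hand side; lower means further towards the negative; at 1.0 kcal/mol or less apart, two reaction energies are too close to call; in the free energies the temperature is 298.15 K and each molecule is an ideal gas at 1 atm; two molecules end as one in both reactions: translation and rotation are given up for vibration, a loss of entropy that the free energy counts and the electronic energy does not.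

In electronic energy the reaction energy of the methyl member is -29.6 kcal/mol and that of the vinyl member -32.1 kcal/mol; the difference comes to 2.5 kcal/mol, and the lower value belongs to the vinyl member.

For the reaction energy in free energy the calculation returns -13.1 kcal/mol for the methyl member and -16.4 kcal/mol for the vinyl member: a difference of 3.3 kcal/mol, and the vinyl member lies lower.

Subtracting the methyl member's reaction energy from the vinyl member's gives the energy of a formal exchange: the vinyl member's reaction forwards, the methyl member's backwards.

The methyl member's reaction energy shifts by +16.5 kcal/mol between electronic energy and free energy; the vinyl member's shifts by +15.7 kcal/mol; the difference between the two changes by 0.8 kcal/mol, from -2.5 kcal/mol to -3.3 kcal/mol.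

For this class the count runs over 490 pairs, which draw on 505 reactions: signs aside, the median is 17.6 kcal/mol for a reaction energy's shift and 0.4 kcal/mol for a difference's change, and 0.7 kcal/mol bounds the change in eight pairs out of ten; a lower member can be named in electronic energy in 350 pairs: in free energy the same member is lower in 320, the other in 1, and the call is too close in 29; that count includes this pair.

Given a further pair from this class, take the difference in free energy to be its value in electronic energy: within 0.7 kcal/mol of that value eight times out of ten; the lower member stays the lower in 320 of 350 pairs that can be ranked; for a single reaction energy the median shift is 17.6 kcal/mol, two times the difference's 0.4 kcal/mol or more; the 0.7 kcal/mol reflects how the differences scatter, not how accurate the harmonic treatment is.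

This pair: a change of 0.8 kcal/mol in the difference, outside the 0.7 kcal/mol that covers eight pairs in ten; the vinyl member stays the lower member, in electronic energy and in free energy.

How often such an estimate holds was counted on some computed cases of the class; for further cases it may hold less often.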